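`Fc1ccc([CH2:6]/[CH:2]=[CH:7]\[CH:8]=[CH:10]/[CH:5]=[CH2:9])cc1>>Fc1ccc(/[CH:6]=[CH:2]/[CH:7]=[CH:8]\[CH:10]=[CH:5]/[CH3:9])cc1`

`FC(F)[CH2:6]/[CH:2]=[CH:7]\[CH:8]=[CH:10]/[CH:5]=[CH2:9]>>FC(F)/[CH:6]=[CH:2]/[CH:7]=[CH:8]\[CH:10]=[CH:5]/[CH3:9]`

As drawn, from left to right, either reaction is a [1,7]-sigmatropic hydrogen shift.

Single change between the two: the group on C6. The 4-fluorophenyl member has a benzene ring there, with fluorine para to the ring's bond to C6; the difluoromethyl member has one carbon bearing two fluorines and a hydrogen. The rest of the drawing is the same in both. Each reactant is an open chain of seven carbons, in the order C6, C2, C7, C8, C10, C5, C9, with double bonds at C2-C7, C8-C10 and C5-C9. C9 is a methylene end. C6 is a saturated carbon holding two hydrogens, one of them H6, plus the group.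

Bond changes, the same for both members: the H6-C6 bond breaks and the H6-C9 bond forms, so H6 ends up at the opposite end of the chain. C2-C7, C8-C10 and C5-C9 each drop to a single bond. C6-C2, C7-C8 and C10-C5 each rise to a double bond. The changed group is bonded directly to C6, the atom that loses H6. Each product has a methyl end at C9, holding H6, and a triene running from C6 to C5, with the group still on C6.

Both kinds of energy are computed on one set of geometries, optimised at B3LYP-D3(BJ)/def2-SVP, with the harmonic frequencies from there; the level B3LYP-D3(BJ)/def2-SVP and the gas phase apply to every barrier here; two barriers that lie 1.0 kcal/mol or less apart count as too close to call; the two barriers have the same kind of zero: the reactant at its lowest located minimum; zero-point-corrected means that the zero-point energy of the harmonic vibrations is added to the electronic energy.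

In electronic energy the barrier is 18.2 kcal/mol for the 4-fluorophenyl member and 21.8 kcal/mol for the difluoromethyl member; the gap is 3.6 kcal/mol, and the lower barrier is the 4-fluorophenyl member's.

In the zero-point-corrected energy one finds a barrier of 15.6 kcal/mol for the 4-fluorophenyl member and of 19.1 kcal/mol for the difluoromethyl member: the two lie 3.5 kcal/mol apart, and the 4-fluorophenyl member has the lower barrier.

From electronic energy to the zero-point-corrected energy the 4-fluorophenyl member's barrier moves by -2.6 kcal/mol and the difluoromethyl member's by -2.7 kcal/mol; with its sign, as the difluoromethyl member's barrier less the 4-fluorophenyl member's, the gap reads +3.6 kcal/mol and then +3.5 kcal/mol: a move of 0.1 kcal/mol.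

Among 164 counted pairs that 66 reactions of the class form, the median size of a barrier's move is 2.6 kcal/mol, that of a gap's move 0.1 kcal/mol; 0.2 kcal/mol or less is the move of eight gaps in ten; the order that is called in electronic energy, in 102 pairs, stands in the zero-point-corrected energy in 97, is turned round in none and is too close to call in 5; this pair is one of those counted.

As for a further pair of this class, the gap in electronic energy stands for the gap in the zero-point-corrected energy, give or take 0.2 kcal/mol in eight cases of ten; the barriers themselves move at least twice as far: 2.6 kcal/mol in the median against 0.1 kcal/mol; the 0.2 kcal/mol comes from the spread of the gaps' moves and says nothing of the error of the harmonic treatment.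

Here the gap moves by 0.1 kcal/mol, which is within the allowance of 0.2 kcal/mol; and the order stands: the lower barrier is the 4-fluorophenyl member's in electronic energy and in the zero-point-corrected energy.

How often such an estimate holds was counted on some computed cases of the class; for further cases it may hold less often.

With the geometries unchanged, a better level, ωB97M-V/def2-TZVP, gives electronic barriers of 25.2 kcal/mol for the 4-fluorophenyl member and 28.3 kcal/mol for the difluoromethyl member.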